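What could the forecaster see, and what not? It saw the two drawn structures, the list of bonds that change, and the method to be used; it saw no energy, no length and no bond order. The reactant is `C/[CH:3]=[C:4](/N)[NH:7][C:8](=O)O` and the product is `[H]/[N:7]=[C:4](\N)[C@@H:3](C)[C:8](=O)O`. Anyone can read the change off these drawings. The carboxyl carbon C8 sits on N7 in the reactant and on C3 in the product. N7-C8 breaks and C8-C3 forms. The double bond drawn between C4 and C3 is drawn between N7 and C4 afterwards, and C3 becomes a stereocentre carrying the methyl group. The reacting atoms C3, C4, N7 and C8 make up a ring of four atoms at the transition state.

How did the forecaster get from there to a barrier? The forecaster reasoned that the migrating carbon would have to bridge both ends of the three-atom chain at once. It reasoned that the double bond would have to twist to let C3 reach C8. The forecaster thought that the amino group on C4 and the oxygens on C8 would soften the cost somewhat. It expected the four-membered arrangement and the loss of conjugation to keep the barrier in the range of thermal shifts of this type.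

What about the geometry? The forecaster expected N7-C8 to be stretched beyond a normal single bond at the saddle point. It expected C8-C3 to be the longer of the two distances, since it thought that a carbon-carbon bond would form at greater separation than the one at which a nitrogen-carbon bond is broken. The forecaster judged that making and breaking would be balanced, so it expected a central transition state.

Now each question needs its number. The distances come before any energy. How long is the new bond at the saddle point? The optimised structure has C8-C3 measuring 2.08 Å at the transition state, against C8-C3 measuring 1.55 Å at the product end of the path. On this distance, the blind forecast of 2.10 Å for C8-C3 at the transition state is 0.02 Å longer than the calculated value and counts as a hit. And the bond that has to go? The calculation starts with N7-C8 measuring 1.40 Å at the reactant end of the path and finds N7-C8 measuring 1.58 Å at the transition state. The forecast of 1.95 Å for N7-C8 is 0.37 Å longer than the calculated value.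

A length alone does not tell how much bonding is left, and a definition has to come in here: by bond order is meant the Wiberg bond order in the IAO basis, by charge the IAO charge, at B3LYP-D3(BJ)/def2-SVP. The saddle point shows a C8-C3 bond order of 0.43 at the transition state and an N7-C8 bond order of 0.73. The two bonds of the chain that only change their order stand at an N7-C4 bond order of 1.41 and a C4-C3 bond order of 1.10. How far along is that on the way to the product? For the new bond, C8-C3 has covered 46% of the way to its product bond order; for the old one, N7-C8 has covered 33% of the way to its product bond order. Over both, on average the two forming and breaking bonds stand at 39% of their change in bond order. Concerning the place of the saddle point on the path, the blind forecast that the transition state would be central does not hold: the saddle point is early.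

The height remains, and a height needs a zero and a method. The convention is this: barriers are counted from the minimum at the reactant end of the path; unless something else is named they are given in electronic energy, in the gas phase, at ωB97M-V/def2-TZVP//B3LYP-D3(BJ)/def2-SVP. Where does the path end? The computed profile has a reaction energy in electronic energy between the minima at the two ends of the path at ωB97M-V/def2-TZVP//B3LYP-D3(BJ)/def2-SVP in the gas phase that comes to -8.3 kcal/mol. Does the height hang on the choice of functional? One check yields a barrier of 55.8 kcal/mol in electronic energy above the minimum at the reactant end of the path at B3LYP-D3(BJ)/def2-SVP in the gas phase. Another yields a barrier of 57.7 kcal/mol in electronic energy above the minimum at the reactant end of the path at M06-2X/def2-TZVP//B3LYP-D3(BJ)/def2-SVP in the gas phase. The reference calculation arrives at a barrier of 56.0 kcal/mol in electronic energy above the minimum at the reactant end of the path at ωB97M-V/def2-TZVP//B3LYP-D3(BJ)/def2-SVP in the gas phase. Set against that value, the blind forecast of 40.0 kcal/mol for the barrier in electronic energy above the minimum at the reactant end of the path at ωB97M-V/def2-TZVP//B3LYP-D3(BJ)/def2-SVP in the gas phase lies 16.0 kcal/mol under the calculated value.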